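How high is the barrier when the trifluoromethyl radical adds to this alkene, and how long is the forming bond at the transition state?

Let us begin with the drawing: `c1([C@@H](c2ccccn2)[C:9](=[CH2:1])c2cccc(Cl)c2)ccccc1.F[C:2](F)F>>c1cc(ccc1)[C@@H](c1ccccn1)[C:9]([CH2:1][C:2](F)(F)F)c1cccc(Cl)c1`. C1 is a methylene carbon with two hydrogens, doubly bonded to C9. C9 carries a chlorophenyl ring and a carbon that bears a phenyl ring and a pyridyl ring. C2 is the radical carbon and carries three fluorines. The bond C1-C2 forms, and C1-C9 turns into a single bond.

The drawing shows an attack of a carbon radical at the methylene carbon of a vinyl arene.

The forecaster reasoned that the electron-poor radical should interact well with the high-lying pi orbital of the alkene. It thought the unsubstituted methylene end should offer little resistance. The forecaster argued that the ring conjugated with the alkene should lower the cost of breaking the pi bond. It expected a strongly exothermic step with an early transition state, and the forming bond should be long there. The forecaster assumed a penalty for giving up weak dispersion contact with the rings and the alkene.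

Now the geometry. The calculation finds C1-C2 measuring 2.44 Å in the transition structure, next to C1-C9 measuring 1.34 Å at the saddle. The forecast of 2.40 Å for C1-C2 turned out 0.04 Å too short.

Compare the alkene bond on either side of that picture: C1-C9 measuring 1.33 Å at the start of the path, and C1-C9 measuring 1.50 Å at the path's end. The new bond appears there with a C1-C2 separation of 1.52 Å at the product end of the path.

Now turn to the height of the step. Barriers count from the two partners' complex, in gas-phase electronic energy. The source of the energies and structures is the neural network potential OrbMol v2. For this addition the calculation puts a barrier of 1.2 kcal/mol. On that figure, the blind guess of 3.0 kcal/mol for the barrier ended up 1.8 kcal/mol too high. The step comes out with a -42.7 kcal/mol reaction energy, from start to end of the path. Just one starting arrangement and conformer of the partners was followed. The potential stands in for ωB97M-V/def2-TZVPD.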